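The bonds in question come straight from the drawing `CO[C:3](=[CH2:8])[O:2][CH2:9][C:4]#[C:5]c1cccnc1>>CO[C:3]([CH2:8][C:5](c1cccnc1)=[C:4]=[CH2:9])=[O:2]`: C8-C5 has to be made and O2-C9 has to be broken. What does a sceptic need to check in that drawing? The atoms, one at a time. C3 carries the methoxy group, is joined to O2 and stands in a double bond to the methylene C8. O2 is joined to the methylene C9, C9 is joined to C4, and C4 stands in a triple bond to C5, which bears the pyridine ring. C8 and C5 are the two ends of this chain, and the new bond links them. The drawing asks for more: C3-O2 rises to a double bond, C8-C3 drops to a single bond, C9-C4 rises to a double bond, and the triple bond C4-C5 becomes a double bond. On the right-hand side, C3 is the carbon of the ester group, and C5, C4 and C9 make up the allene.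

The step drawn here, read from left to right, is a propargyl Claisen-type [3,3]-sigmatropic rearrangement to an allene.

At the saddle point the reacting atoms form a ring of six atoms. That saddle point and the minima on both sides were optimised at B3LYP-D3(BJ)/def2-SVP; the other levels here, M06-2X/6-31G(d) and M06-2X/def2-TZVP, are single points on those geometries. A barrier is always a barrier at some level. What does going to M06-2X/6-31G(d) do to it? What does going to M06-2X/def2-TZVP do? And how high is the barrier at each level?

Energies are given in electronic energy at B3LYP-D3(BJ)/def2-SVP in the gas phase and a barrier is counted from the reactant at its lowest located minimum, unless something else is named. In the calculation, from B3LYP-D3(BJ)/def2-SVP to M06-2X/6-31G(d)//B3LYP-D3(BJ)/def2-SVP the barrier, counted from the reactant at its lowest located minimum, rises by 4.7 kcal/mol; both barriers are in electronic energy in the gas phase. Each single point has to be read on its own account. Computed likewise, from B3LYP-D3(BJ)/def2-SVP to M06-2X/def2-TZVP//B3LYP-D3(BJ)/def2-SVP the barrier, counted from the reactant at its lowest located minimum, rises by 6.4 kcal/mol; both barriers are in electronic energy in the gas phase.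

That leaves the barriers themselves, and a sceptic wants each one named beside its level. As computed, with the saddle point and the minima on both sides kept as optimised at B3LYP-D3(BJ)/def2-SVP, the barrier in electronic energy above the reactant at its lowest located minimum in the gas phase comes to 22.3 kcal/mol at B3LYP-D3(BJ)/def2-SVP, 27.0 kcal/mol at M06-2X/6-31G(d) and 28.7 kcal/mol at M06-2X/def2-TZVP.

What energy separates the reactant from the product at each level? The step carries a -39.1 kcal/mol reaction energy at B3LYP-D3(BJ)/def2-SVP in the gas phase, in electronic energy, between the reactant and the product, each at its lowest located minimum. Next comes a -37.1 kcal/mol reaction energy at M06-2X/6-31G(d)//B3LYP-D3(BJ)/def2-SVP in the gas phase, in electronic energy, between the reactant and the product, each at its lowest located minimum. The third entry is a -34.7 kcal/mol reaction energy at M06-2X/def2-TZVP//B3LYP-D3(BJ)/def2-SVP in the gas phase, in electronic energy, between the reactant and the product, each at its lowest located minimum.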